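`Cl[C:7]1=[CH:1][CH:4]=[CH:8]C1.N#C[CH:6]=[CH2:5]`

Each diene carries one group on C7: chlorine in the chloro member, `Cl[C:7]1=[CH:1][CH:4]=[CH:8]C1`, and a methoxy group in the methoxy member, `CO[C:7]1=[CH:1][CH:4]=[CH:8]C1`. C7 is a diene terminus in a five-membered ring, joined by a double bond to C1, and the other terminus, C8, carries hydrogen. The partner in both reactions is acrylonitrile, `[CH2:5]=[CH:6]C#N`, with the cyano group on C6 and a methylene end at C5. C7-C6 and C8-C5 form, so the varied group stands on an atom that gains a bond, and the new neighbour of that atom bears the cyano group. C7-C1, C4-C8 and C6-C5 drop to single bonds, while C1-C4 rises to a double bond. Both reactions are taken on the endo path, with the reacting atoms in a ring of six.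

The forecaster reasoned that the cyano group would make the alkene electron-poor and that the diene's readiness to give electron density would control the reaction. It reasoned that the oxygen lone pair of the methoxy group would conjugate with the diene and raise its occupied frontier orbital. The forecaster thought that the chloro group would be a much weaker donor and that its inductive pull would withdraw density from the diene. The forecaster assumed that the two groups would be alike in size at C7 and that the electronic difference would decide. It expected the methoxy member to have the lower barrier and guessed a size for the gap between the two.

Throughout, the level is ωB97M-V/def2-TZVP//B3LYP-D3(BJ)/def2-SVP in the gas phase and the energies are given in electronic energy, unless something else is named; a barrier is counted from the separated molecules. The blind forecast that the methoxy member would have the lower barrier holds: the barrier in electronic energy above the separated molecules at ωB97M-V/def2-TZVP//B3LYP-D3(BJ)/def2-SVP in the gas phase for the chloro member, 14.2 kcal/mol, is higher than that for the methoxy member, 11.7 kcal/mol. As for the size of the difference, the blind forecast of 2.5 kcal/mol for the gap by which the methoxy member would lie below the other, both barriers taken in electronic energy above the separated molecules at ωB97M-V/def2-TZVP//B3LYP-D3(BJ)/def2-SVP in the gas phase, came out exactly right, which counts as a hit. Going from the chloro group to the methoxy group on C7, the barrier in electronic energy above the separated molecules at ωB97M-V/def2-TZVP//B3LYP-D3(BJ)/def2-SVP in the gas phase of the methoxy member lies 2.5 kcal/mol below that of the chloro member.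

The group stands on C7, and the bond to look at next is C7-C6. In the optimised structures, C7-C6 at the transition state of the chloro member, 2.39 Å, is shorter than that bond at the transition state of the methoxy member, 2.51 Å. At the methylene end, C8-C5 at the transition state of the methoxy member, 2.02 Å, is shorter than that bond at the transition state of the chloro member, 2.09 Å. Inside each member the two forming bonds can also be set against each other. C8-C5 at the transition state of the chloro member, 2.09 Å, is shorter than C7-C6, 2.39 Å. C8-C5 at the transition state of the methoxy member, 2.02 Å, is shorter than C7-C6, 2.51 Å.

For the progress of each bond, bond orders are Wiberg bond orders in the IAO basis, at B3LYP-D3(BJ)/def2-SVP. Set side by side, the mean share of their change in bond order that the two forming bonds have made at the transition state of the chloro member, 37%, and that at the transition state of the methoxy member, 36%, are about the same. Bond by bond, C8-C5 is further along than C7-C6 at the transition state of the methoxy member. On how evenly the two bonds change, the synchronicity at the transition state of the chloro member, 0.76, is larger than that at the transition state of the methoxy member, 0.62. For the position on the path, the transition state is early in both members.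

The step ends in the bicyclic adducts `N#C[C@H]1C[C@H]2C=C[C@]1(Cl)C2` and `CO[C@@]12C=C[C@@H](C[C@H]1C#N)C2`. At that end of the step, the reaction energy in electronic energy between the separate, relaxed molecules of the two sides at ωB97M-V/def2-TZVP//B3LYP-D3(BJ)/def2-SVP in the gas phase for the methoxy member, -28.7 kcal/mol, is higher than that for the chloro member, -32.1 kcal/mol. For comparison, the barrier in electronic energy above the separated molecules at B3LYP-D3(BJ)/def2-SVP in the gas phase for the chloro member, 8.7 kcal/mol, is higher than that for the methoxy member, 5.8 kcal/mol.

Which distance at the transition state goes with the barrier in this pair?

In this pair the lower barrier in electronic energy above the separated molecules at ωB97M-V/def2-TZVP//B3LYP-D3(BJ)/def2-SVP in the gas phase goes with the longer C7-C6 distance at the transition state.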